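Start with the ketone, `CC[C:4](C(F)F)=[O:6]`. You see C4 double-bonded to O6, and on C4 sit an ethyl group and a difluoromethyl group. Now the other partner, `[CH:8]#[N+:5][O-:7]`. C8 carries one hydrogen and is bonded to N5; N5 bears the formal positive charge, and O7, at the other end of the chain, bears the formal negative charge. So the chain C8, N5, O7 has a carbon at one end and an oxygen at the other, and the ketone offers C4 and O6. Put the two side by side and here is the step as drawn: `[CH:8]#[N+:5][O-:7].CC[C:4](C(F)F)=[O:6]>>CC[C@:4]1(C(F)F)[O:7][N:5]=[CH:8][O:6]1`.

The step drawn here, read from left to right, is a 1,3-dipolar cycloaddition of a nitrile oxide to a carbonyl group.

What has to happen? Read the right-hand side. Two bonds form, C8-O6 and O7-C4. O6-C4 drops to a single bond. C8-N5 is drawn triple on the left and double on the right. The drawn product holds a five-membered ring. Going round it you meet C4, O7, N5, C8 and O6, and C4 keeps its ethyl and difluoromethyl groups.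

Before we walk along the path, you need two conventions. Energies are given in electronic energy at B3LYP-D3(BJ)/def2-SVP in the gas phase and a barrier is counted from the complex of the two partners, unless something else is named. Bond orders are Wiberg bond orders in the IAO basis. Along the path the bonds change in one stage.

That leaves three open matters for you: the place of the transition state, its height, and how far the bond changes have come there. Take them in turn. Where does the transition state lie? The transition state is reached at 38% of the stretch of the path in which the bonds change. How high does the energy stand there? The calculation gives a 17.7 kcal/mol barrier at B3LYP-D3(BJ)/def2-SVP in the gas phase, in electronic energy, above the complex of the two partners, with an 18.7 kcal/mol barrier at ωB97M-V/def2-TZVP//B3LYP-D3(BJ)/def2-SVP in the gas phase, in electronic energy, above the complex of the two partners beside it. How far have the bond changes come at that point? Judged by how far the bond changes have come at the transition state, 30% on average (under 40% early, over 60% late), the transition state is early; the per cent of the stretch says where it lies on the way, which is another measure.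

Now walk on along the path, and keep your eye on C8-O6 and O7-C4: at 48% of the stretch of the path in which the bonds change, the electronic energy at B3LYP-D3(BJ)/def2-SVP in the gas phase is 16.0 kcal/mol above the complex of the two partners, with C8-O6 at 1.83 Å (bond order 0.48), O7-C4 at 2.06 Å (0.39). Now look again at C8-O6 and O7-C4: at 100% of that stretch the energy is -23.1 kcal/mol, with C8-O6 at 1.37 Å (bond order 1.03), O7-C4 at 1.53 Å (0.87).

Note that the path goes on beyond the point at 100% of that stretch: the energy there is still 4.4 kcal/mol above the minimum at the product end of the path. Across the path you get a -27.5 kcal/mol reaction energy at B3LYP-D3(BJ)/def2-SVP in the gas phase, in electronic energy, between the minima at the two ends of the path. B3LYP-D3(BJ)/def2-SVP puts this step's reaction energy too high: on the same geometries ωB97M-V/def2-TZVP gives -35.2 kcal/mol.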